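`CC[N+:2](=[CH2:1])[O-:6].COC[N:3]=[CH2:7]`

The ring in which the bonds change holds five reacting atoms at the saddle point, C1, N2, O6, C7 and N3, in the reaction `CC[N+:2](=[CH2:1])[O-:6].COC[N:3]=[CH2:7]>>CC[N:2]1[CH2:1][N:3](COC)[CH2:7][O:6]1`.

As drawn, from left to right, this step is a 1,3-dipolar cycloaddition of a nitrone to an imine.

What are the two molecules? The nitrone `[CH2:1]=[N+:2]([O-:6])CC` has N2 with a formal plus charge, an ethyl group, a double bond to the methylene carbon C1 and a single bond to O6, which has a formal minus charge. The imine `[CH2:7]=[N:3]COC` has N3 with a double bond to the methylene carbon C7 and a single bond to the methoxymethyl group.

Which bonds change? Two bonds form: C1-N3 links the nitrone's carbon to the imine's nitrogen, and O6-C7 links the nitrone's oxygen to the imine's carbon. C1-N2 drops to a single bond, and N3-C7 drops to a single bond.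

What is new in the product? The product `CC[N:2]1[CH2:1][N:3](COC)[CH2:7][O:6]1` is a saturated five-membered ring, and all its atoms are uncharged. N2 and N3 each have three single bonds, O6 has two, and C1 and C7 are methylene carbons, each lying between two ring heteroatoms.

Both barriers start from the separated molecules; B3LYP-D3(BJ)/def2-SVP is the level of geometries, harmonic frequencies and energies alike; the gases are ideal, 1 atm each, 298.15 K; in this class two molecules meet at the saddle point. The path computed for this step runs through the exo saddle point.

The Gibbs free energy of activation is the electronic barrier plus the changes in zero-point energy and thermal enthalpy, plus the entropy term, which is minus the temperature times the change in entropy.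

A barrier of 22.9 kcal/mol in free energy stands beside this step's electronic barrier of 8.4 kcal/mol: the correction is +14.5 kcal/mol.

Two molecules become one unit at the saddle point, so free motion turns into vibration: the entropy term alone comes to +13.4 kcal/mol.

Over 65 counted steps of the class: a median correction of +15.0 kcal/mol, +14.4 kcal/mol to +15.8 kcal/mol for four in five; this step's correction lies inside that range.

A margin of 0.8 kcal/mol around the electronic barrier plus 15.0 kcal/mol took in at least four in five of these steps: keep it for a further step.

The rule's answer for this step is 23.4 kcal/mol, the calculated barrier 22.9 kcal/mol; they part by 0.5 kcal/mol: inside the margin.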